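`[C@H]1(C(N2CCC[C@H]2C#N)=O)NC[C@@H](c2c(cc(OC[CH:8]=[CH2:4])[c:9]c2OCC)OCC)C1`

The bonds to account for are C4-C9 and C4-C8 in the step `[C@H]1(C(N2CCC[C@H]2C#N)=O)NC[C@@H](c2c(cc(OC[CH:8]=[CH2:4])[c:9]c2OCC)OCC)C1>>c1c(c([C@H]2C[C@H](NC2)C(=O)N2CCC[C@H]2C#N)c([c:9]2c1OC[CH:8][CH2:4]2)OCC)OCC`. C4-C9 forms. C4-C8 becomes single. No bond breaks as drawn. In kind, the step is a closure of a six-membered ring by an aryl radical at an allyl group. In the reactant, C9 is a ring carbon that bears no hydrogen and carries the unpaired electron. Each of its two ring neighbours bears an oxygen: one is the oxygen of the allyl ether, the other belongs to an ethoxy group. From the ether oxygen, the chain runs through a methylene group to C8, which is double-bonded to the terminal carbon C4. The nitrogen-containing ring, with its amide and cyano groups, is attached to the carbon next to that ethoxy carbon. In the product, C4 is bonded to C9 and the unpaired electron stands on C8. How far apart are C4 and C9 at the saddle? How far has C4-C8 stretched there, measured against the double bond and the single bond? The allyl double bond has C4-C8 of length 1.32 Å at the reactant end. The new bond and the allyl bond appear with C4-C9 measuring 2.34 Å at the saddle and a C4-C8 distance of 1.35 Å at the saddle point. The two bonds then show C4-C9 of length 1.51 Å at the product end of the path and a C4-C8 distance of 1.48 Å at the path's end. How high is the climb, and where does the step finish? For the energies, counting starts at the path's first minimum, in gas-phase electronic energy. Behind coordinates and energies stands OrbMol v2 (a neural network potential). The ring closure has a barrier that comes to 7.7 kcal/mol. For the finish, the calculation shows a -36.3 kcal/mol reaction energy from start to end of the path. The barrier belongs to one initial conformer. The potential imitates ωB97M-V/def2-TZVPD.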